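`N[c:7]1o[nH:1][c:3](=[O:2])[cH:4]1`

Both reactants carry the same five-membered ring, in which N1 bears a hydrogen and lies between the ring oxygen and the carbonyl carbon C3. The hydrogen member is `N[c:7]1[cH:4][c:3](=[O:2])[nH:1]o1` and the methyl member is `C[c:4]1[c:7](N)o[nH:1][c:3]1=[O:2]`. C7 holds the amino group and is bonded to the ring oxygen. C4 stands between C3 and C7, and it is the only position that differs. In the step `N[c:7]1o[nH:1][c:3](=[O:2])[cH:4]1>>N[C:7]1([CH:4]=[C:3]=[O:2])O[NH:1]1`, N1-C3 breaks and N1-C7 forms. A three-membered ring of N1, C7 and oxygen results, with a ketene arm made of C4, C3 and O2 attached to C7. The four reacting atoms N1, C3, C4 and C7 form the ring of the transition state. The varied group thus sits on an atom that keeps all its neighbours, directly next to both carbons whose bond to N1 changes.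

The forecaster reasoned that a methyl group on C4 would donate electron density into the developing ketene. It reasoned that the same donation would steady any charge building on C4 as N1-C3 stretches. The forecaster expected a second gain from the opening of the ring, in which the methyl group would move out from between O2 and the amino group. Against this it thought that the methyl group would also stabilise the reactant. On balance the forecaster expected the methyl member to cross the easier barrier by a small margin.

For the energies, what follows is electronic energy at ωB97M-V/def2-TZVP on geometries from B3LYP-D3(BJ)/def2-SVP in the gas phase wherever nothing else is named, with each barrier counted from the minimum at the reactant end of the path. On the order of the two barriers, the blind forecast that the methyl member would have the lower barrier does not hold: the barrier in electronic energy above the minimum at the reactant end of the path at ωB97M-V/def2-TZVP//B3LYP-D3(BJ)/def2-SVP in the gas phase for the methyl member, 69.5 kcal/mol, is higher than that for the hydrogen member, 66.8 kcal/mol. The calculation gives the difference directly: the barrier in electronic energy above the minimum at the reactant end of the path at ωB97M-V/def2-TZVP//B3LYP-D3(BJ)/def2-SVP in the gas phase of the methyl member lies 2.7 kcal/mol above that of the hydrogen member. On the size of the gap, the blind forecast of 1.5 kcal/mol for the gap by which the methyl member would lie below the other, both barriers taken in electronic energy above the minimum at the reactant end of the path at ωB97M-V/def2-TZVP//B3LYP-D3(BJ)/def2-SVP in the gas phase, came out 4.2 kcal/mol too large.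

The transition states come next, and bond orders are Wiberg bond orders in the IAO basis, at B3LYP-D3(BJ)/def2-SVP. The two bonds to N1 are taken member by member: at the transition state of the hydrogen member, N1-C7 is less advanced than N1-C3, and at the transition state of the methyl member, N1-C7 is less advanced than N1-C3. Set side by side, the two members are about the same in the mean share of their change in bond order that the two forming and breaking bonds have made, the share of its change in bond order that N1-C7 has made, the share of its change in bond order that N1-C3 has made and the synchronicity, all at the transition state. As to where the step ends, the reaction energy in electronic energy between the minima at the two ends of the path at ωB97M-V/def2-TZVP//B3LYP-D3(BJ)/def2-SVP in the gas phase for the hydrogen member, 42.8 kcal/mol, is lower than that for the methyl member, 45.7 kcal/mol. On the geometries' own level the calculation gives a barrier for the hydrogen member of 68.4 kcal/mol in electronic energy above the minimum at the reactant end of the path at B3LYP-D3(BJ)/def2-SVP in the gas phase. Its counterpart is a barrier for the methyl member of 71.0 kcal/mol in electronic energy above the minimum at the reactant end of the path at B3LYP-D3(BJ)/def2-SVP in the gas phase.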